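Notes to self on what "the barrier" means for this cycloaddition. Start with the drawings. The diene `CS(=O)(=O)[C:2]([CH:1]=[CH2:9])=[CH2:5]` carries a methylsulfonyl group on C2, an inner carbon; its ends are the methylene carbons C9 and C5. The alkene `N#C/[CH:7]=[CH:8]/Cl` has a cyano group on C7 and a chlorine on C8, on opposite sides of the double bond. C9-C8 forms and C5-C7 forms. C1-C9, C2-C5 and C7-C8 drop to single bonds, C1-C2 rises to a double bond, and the result is the cyclohexene `CS(=O)(=O)C1=CC[C@H](Cl)[C@@H](C#N)C1`. The reacting atoms form a ring of six atoms at the transition state, which is endo.

Before any number, the blind view. The forecaster reasoned that the sulfonyl group pulls electrons out of the diene, so that both partners would be electron-poor. It reasoned that the frontier-orbital gap would then be wide and that the barrier should sit on the high side for this reaction type. For the reaction energy, the forecaster argued that two pi bonds are traded for two sigma bonds. It expected the substituents to change that energy hardly at all.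

Convention for everything below: barriers are counted from the separated molecules; unless something else is named they are given in electronic energy, in the gas phase, at ωB97M-V/def2-TZVP//B3LYP-D3(BJ)/def2-SVP. For the saddle point the calculation finds a barrier in electronic energy above the separated molecules at ωB97M-V/def2-TZVP//B3LYP-D3(BJ)/def2-SVP in the gas phase that comes to 19.3 kcal/mol. On that climb, the blind forecast of 23.0 kcal/mol for the barrier in electronic energy above the separated molecules at ωB97M-V/def2-TZVP//B3LYP-D3(BJ)/def2-SVP in the gas phase came out 3.7 kcal/mol too high. Across the whole step I note a reaction energy of -52.6 kcal/mol in electronic energy between the separate, relaxed molecules of the two sides at ωB97M-V/def2-TZVP//B3LYP-D3(BJ)/def2-SVP in the gas phase. The blind forecast of -36.0 kcal/mol for the reaction energy in electronic energy between the separate, relaxed molecules of the two sides at ωB97M-V/def2-TZVP//B3LYP-D3(BJ)/def2-SVP in the gas phase came out 16.6 kcal/mol too high.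

Now the starting point of the count. The two partners form a complex, and from there the same saddle point has a barrier in electronic energy above the complex of the two partners at ωB97M-V/def2-TZVP//B3LYP-D3(BJ)/def2-SVP in the gas phase that comes to 22.7 kcal/mol. At the level of the geometry itself, counted from the complex of the two partners the barrier in electronic energy at B3LYP-D3(BJ)/def2-SVP in the gas phase is 5.3 kcal/mol higher than counted from the separated molecules. One caution: in a basis of this size each partner borrows the other's basis functions once the two are close, which lowers the complex and the transition state by a few kcal/mol against the separated molecules (basis-set superposition).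

Then the level of theory, geometries untouched: with the saddle point and the minima on both sides kept as optimised at B3LYP-D3(BJ)/def2-SVP, the barrier in electronic energy above the separated molecules in the gas phase comes to 12.6 kcal/mol at B3LYP-D3(BJ)/def2-SVP, 18.6 kcal/mol at ωB97X-D/6-311+G(d,p), 17.5 kcal/mol at ωB97X-D/def2-SVP and 19.3 kcal/mol at ωB97M-V/def2-TZVP. As shifts, set against B3LYP-D3(BJ)/def2-SVP, ωB97X-D/def2-SVP//B3LYP-D3(BJ)/def2-SVP raises the barrier, counted from the separated molecules, by 4.8 kcal/mol, both in electronic energy in the gas phase. With the other basis, set against B3LYP-D3(BJ)/def2-SVP, ωB97X-D/6-311+G(d,p)//B3LYP-D3(BJ)/def2-SVP raises the barrier, counted from the separated molecules, by 6.0 kcal/mol, both in electronic energy in the gas phase.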